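`CC(=O)OC[C@:2]1(C(F)(F)F)[CH2:9][C:6](=O)[O:3]1>>CC(=O)OC[C:2](C(F)(F)F)=[O:3].O=[C:6]=[CH2:9]`

`O=[C:6]1[CH2:9][C@@:2](C2CCC2)(C(F)(F)F)[O:3]1>>O=[C:6]=[CH2:9].FC(F)(F)[C:2](C1CCC1)=[O:3]`

Read from left to right, both reactions drawn here are of one class: each is a [2+2] cycloreversion of a beta-lactone to a ketene and a carbonyl compound.

The acetoxymethyl member, drawn first, and the cyclobutyl member, drawn second, share one reacting core. Each reactant holds a four-membered ring of three carbons and one oxygen. Around that ring run C2, C9, C6 and O3: C2 is the quaternary carbon, C9 a methylene, C6 the carbonyl carbon of the lactone, and O3 the ring oxygen that links C6 back to C2. C2 also bears a trifluoromethyl group in both members. C9-C2 breaks and O3-C6 breaks, and no new connection between atoms arises. C9-C6 rises to a double bond, and C2-O3 rises to a double bond. One product is ketene, built from C6, its carbonyl oxygen and C9, and it is identical for both members. The other product is a trifluoromethyl ketone with C2 as its carbonyl carbon and O3 as its oxygen. The one group that changes is the remaining substituent on C2, itself a reacting atom: the acetoxymethyl member carries a methylene bearing an acetate ester there, and the cyclobutyl member carries a cyclobutane ring joined through one of its carbons. That group stays on C2 and ends up on the ketone.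

The geometries come from B3LYP-D3(BJ)/def2-SVP for both kinds of energy, the harmonic frequencies from the same level; at 1.0 kcal/mol or less a gap counts as too close to call; a barrier means, for both members, the height above the reactant at its lowest located minimum; the numbers compared are barriers at B3LYP-D3(BJ)/def2-SVP in the gas phase; a free energy here means 298.15 K and an ideal gas at 1 atm for every molecule.

The barriers in electronic energy are 54.5 kcal/mol for the acetoxymethyl member and 56.1 kcal/mol for the cyclobutyl member, a gap of 1.6 kcal/mol with the acetoxymethyl member as the lower.

For the acetoxymethyl member the barrier in free energy is 51.0 kcal/mol, for the cyclobutyl member it is 52.7 kcal/mol; the acetoxymethyl member's is the lower by 1.7 kcal/mol.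

The barriers move by -3.5 kcal/mol for the acetoxymethyl member and by -3.4 kcal/mol for the cyclobutyl member between electronic energy and free energy; with its sign, as the cyclobutyl member's barrier less the acetoxymethyl member's, the gap reads +1.6 kcal/mol and then +1.7 kcal/mol: a move of 0.1 kcal/mol.

For the 170 pairs counted in this class, which 138 reactions make up, the sizes of the moves have these medians: 3.4 kcal/mol for a barrier, 0.5 kcal/mol for a gap; for eight of ten gaps the move is 0.8 kcal/mol or less; among the 129 pairs with a called gap in electronic energy the order is the same in free energy for 115, the other way round for none and too close to call for 14; this pair is among those counted.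

Where a further pair of the class comes in, what the gap is in electronic energy serves as the estimate in free energy, and 0.8 kcal/mol is what eight of ten keep within; the barriers themselves move at least twice as far: 3.4 kcal/mol in the median against 0.5 kcal/mol; what is counted is how the change of the kind of energy carries through a pair, not the error of the harmonic treatment.

This pair's own move of the gap, 0.1 kcal/mol, lies within the 0.8 kcal/mol of eight in ten; and the order stands: the lower barrier is the acetoxymethyl member's in electronic energy and in free energy.

How often such an estimate holds was counted on some computed cases of the class; for further cases it may hold less often.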